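The forecaster thought first of a shift in which six atoms pass through one cyclic arrangement. The structures themselves say what has to happen. In the reactant `C[Si](C)(C)O[C@@H:1]([O:9][CH:5]=[CH2:3])[CH:2]=[CH2:4]` the carbon C1 carries three things: the trimethylsilyloxy group, the oxygen O9 of a vinyl ether, and a vinyl group that runs from C2 to C4. In the product `C[Si](C)(C)O/[CH:1]=[CH:2]/[CH2:4][CH2:3][CH:5]=[O:9]` the bond O9-C1 is lost, and C3-C4 is the new bond that joins the two former methylene ends. C5-O9 rises to a double bond and becomes the aldehyde, C1-C2 rises to a double bond and becomes the silyl enol ether, and both C3-C5 and C2-C4 drop to single bonds. The ring of reacting atoms at the saddle point has six members, O9, C5, C3, C4, C2 and C1, and the arrangement treated here is the boat.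

From these structures alone the forecaster reasoned toward four quantities. It reasoned that the boat would cost something beyond the alternative arrangement of the ring, which should push the barrier up. The forecaster argued that C1 would take on cation-like character as its bond to O9 stretches, and that the oxygen of the silyloxy group on that same carbon should stabilise it. On the forecaster's reasoning the barrier should therefore come down from that of a parent compound lacking the group. The same argument was expected to open up the transition state, so that the breaking of the one bond would run ahead of the making of the other. The forecaster thought that the new carbon-carbon contact should still be long at the saddle point, and that the carbon-oxygen bond should be stretched beyond a normal single bond yet still present. The forecaster judged that the release of energy on forming a carbonyl group would pull the saddle point toward the reactant side. It reasoned that this pull, set against the uneven progress of the two bonds, should leave a transition state of central position.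

The optimised saddle point is a true one, with a single imaginary frequency of 282i cm-1. The geometry of the ring comes next, starting with the bond that closes it. In the product this bond is an ordinary single bond, C3-C4 at 1.54 Å at the product end of the path, whereas the boat saddle point has C3-C4 at 2.55 Å at the transition state. On this distance, the forecast of 2.40 Å for C3-C4 is 0.15 Å shorter than the calculated value and counts as a hit. The bond on the opposite side of the ring starts with O9-C1 at 1.43 Å at the reactant end of the path, and the saddle point shows O9-C1 at 2.09 Å at the transition state. The forecast of 2.02 Å for O9-C1 is 0.07 Å shorter than the calculated value and counts as a hit.

Distances alone leave open how far each bond has come, and for that question bond orders are Wiberg bond orders in the IAO basis and charges are IAO charges, at B3LYP-D3(BJ)/def2-SVP. By this count C3-C4 stands at 23% of its change in bond order at the transition state, while O9-C1 stands at 69% of its change in bond order. The calculation also provides the mean of the two: on average the two forming and breaking bonds stand at 46% of their change in bond order. As to where the saddle point lies along the reaction, the blind forecast that the transition state would be central holds: the saddle point is central.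

What remains is the height of the boat path, and here energies are given in enthalpy at ωB97M-V/def2-TZVP//B3LYP-D3(BJ)/def2-SVP in the gas phase, unless something else is named, and a barrier is counted from the reactant at its lowest located minimum. The computed reaction has a -15.3 kcal/mol reaction energy in enthalpy between the separate, relaxed molecules of the two sides at ωB97M-V/def2-TZVP//B3LYP-D3(BJ)/def2-SVP in the gas phase. The climb to the saddle point is a barrier in enthalpy above the reactant at its lowest located minimum at ωB97M-V/def2-TZVP//B3LYP-D3(BJ)/def2-SVP in the gas phase that comes to 30.7 kcal/mol. For this last quantity, the blind forecast of 28.0 kcal/mol for the barrier in enthalpy above the reactant at its lowest located minimum at ωB97M-V/def2-TZVP//B3LYP-D3(BJ)/def2-SVP in the gas phase lies 2.7 kcal/mol under the calculated value.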